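Notes for later, starting from the structures as drawn: `C1O[C:4]1=[CH2:7].[H]/N=C\[NH:6][CH3:3]>>[H]/N=C\[N:6]=[CH2:3].C1O[CH:4]1[CH3:7]`. On the left, C4 sits in a three-membered ring with one oxygen and one further carbon, and it carries a double bond to the methylene carbon C7. In the partner, N6 holds H6, the methyl carbon C3 with H3 among its hydrogens, and a carbon doubly bonded to a second nitrogen.

Reading across the arrow, H3 moves from C3 to C7 and H6 moves from N6 to C4. So C7-H3 and C4-H6 form, while H3-C3 and H6-N6 break. C3-N6 rises to a double bond, and C4-C7 drops to a single bond. The three-membered ring is still there on the right, now with a methyl group on C4, and C3 has become a methylene end on N6.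

At the saddle point the reacting atoms form a ring of six atoms. That saddle point and the minima on both sides were optimised at B3LYP-D3(BJ)/def2-SVP in the gas phase; the other levels are single points on those structures.

How high is the barrier at the level of the structures, and what is the reaction energy there? How far does each number shift at M06-2X/def2-TZVP and at ωB97M-V/def2-TZVP?

Convention for these notes: barriers are counted from the separated molecules; unless something else is named they are given in electronic energy, in the gas phase, at B3LYP-D3(BJ)/def2-SVP.

For the two hydrogens crossing over, the calculation gives a barrier in electronic energy above the separated molecules at B3LYP-D3(BJ)/def2-SVP in the gas phase that comes to 44.0 kcal/mol. Next to that barrier stands a reaction energy of -4.1 kcal/mol in electronic energy between the separate, relaxed molecules of the two sides at B3LYP-D3(BJ)/def2-SVP in the gas phase.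

Now the first single point, M06-2X/def2-TZVP. Here the step has a barrier in electronic energy above the separated molecules at M06-2X/def2-TZVP//B3LYP-D3(BJ)/def2-SVP in the gas phase that comes to 53.9 kcal/mol. Going from B3LYP-D3(BJ)/def2-SVP to M06-2X/def2-TZVP//B3LYP-D3(BJ)/def2-SVP, in electronic energy in the gas phase, raises the barrier, counted from the separated molecules, by 9.9 kcal/mol. For the two sides of the step there is a reaction energy of -4.2 kcal/mol in electronic energy between the separate, relaxed molecules of the two sides at M06-2X/def2-TZVP//B3LYP-D3(BJ)/def2-SVP in the gas phase.

Then the second single point, ωB97M-V/def2-TZVP, on those same structures. The step now comes with a barrier in electronic energy above the separated molecules at ωB97M-V/def2-TZVP//B3LYP-D3(BJ)/def2-SVP in the gas phase that comes to 54.6 kcal/mol. Going from B3LYP-D3(BJ)/def2-SVP to ωB97M-V/def2-TZVP//B3LYP-D3(BJ)/def2-SVP, in electronic energy in the gas phase, raises the barrier, counted from the separated molecules, by 10.6 kcal/mol. The two sides are separated by a reaction energy of -4.8 kcal/mol in electronic energy between the separate, relaxed molecules of the two sides at ωB97M-V/def2-TZVP//B3LYP-D3(BJ)/def2-SVP in the gas phase.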